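Which bonds change in `COC(=O)[CH:3]=[N+:4]=[N-:5].FC(F)[C:8]#[CH:2]>>COC(=O)[C@@H:3]1[N:4]=[N:5][CH:2]=[C:8]1C(F)F`, how far have they come at the transition state, and how high is the barrier?

Start with the drawing. C3 carries the ester group and one hydrogen and is double-bonded to N4, which is bonded to the end nitrogen N5. C8 carries the difluoromethyl group and is triple-bonded to C2, which carries one hydrogen. The step drawn here, read from left to right, is a 1,3-dipolar cycloaddition of a diazo compound to an alkyne. Here partner A is `COC(=O)[CH:3]=[N+:4]=[N-:5]`, which bears C3, N4 and N5, and partner B is `[CH:2]#[C:8]C(F)F`, which bears C2 and C8. Two bonds form, C3-C8 and N5-C2, so a ring of five atoms closes. C3-N4 drops to a single bond, and C8-C2 goes from triple to double as drawn. The ester group thus ends up on a ring carbon next to the ring carbon bearing the difluoromethyl group.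

The forecaster reasoned that C3 would have the larger coefficient with the ester group beside it. The forecaster expected C3 to engage partner B first, and it expected N5-C2 to remain long at the transition state. C3-C8 should therefore be further along than N5-C2 there, with N5-C2 the longer of the two. The forecaster assumed that partner A would be a modest dipole and that the difluoromethyl group would activate partner B only mildly.

Now the transition state, where the reacting atoms form a ring of five atoms. The optimised structure has C3-C8 at 2.22 Å and N5-C2 at 2.25 Å at the transition state. The forecast of 2.22 Å for C3-C8 was exactly right, which counts as a hit. The forecast of 2.52 Å for N5-C2 was 0.27 Å too long. For comparison, the finished ring has C3-C8 measuring 1.49 Å at the product end of the path and N5-C2 measuring 1.43 Å.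

The charges are IAO charges and the bond orders are of Wiberg's kind, in the IAO basis, at B3LYP-D3(BJ)/def2-SVP. On that scale the saddle point has C3-C8 with a bond order of 0.30 at the transition state and N5-C2 with a bond order of 0.30. Among the bonds already drawn stand C3-N4 with a bond order of 1.26, C8-C2 with a bond order of 2.53 and N4-N5 with a bond order of 2.31. C3-C8 has made 30% of its change in bond order, and N5-C2 has made 27% of its change in bond order. The blind forecast that C3-C8 would be further along than N5-C2 at the transition state stays open: the calculation does not settle it. On average the two forming bonds stand at 28% of their change in bond order at the transition state; this is an early transition state. The path runs in one stage.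

Which partner gives electrons? Partner A has given up 0.10 e of charge at the transition state, and partner B has taken up 0.10 e of charge at the transition state.

How high is the climb to this structure? Here the level is PBE0-D3(BJ)/def2-TZVP//B3LYP-D3(BJ)/def2-SVP in the gas phase, energies are told in electronic energy and a barrier is measured from the complex of the two partners, save where something else is named. The calculation gives a barrier that comes to 18.8 kcal/mol above the complex of the two partners, in electronic energy at PBE0-D3(BJ)/def2-TZVP//B3LYP-D3(BJ)/def2-SVP in the gas phase. The blind forecast of 14.5 kcal/mol for the barrier in electronic energy above the complex of the two partners at PBE0-D3(BJ)/def2-TZVP//B3LYP-D3(BJ)/def2-SVP in the gas phase was 4.3 kcal/mol too low.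

What does it cost to bend each partner into shape? The electronic distortion energy of partner B at B3LYP-D3(BJ)/def2-SVP in the gas phase, 10.2 kcal/mol, is smaller than that of partner A, 20.1 kcal/mol. Opposing that cost stands an electronic interaction energy of -18.8 kcal/mol between the two distorted partners at the transition state at B3LYP-D3(BJ)/def2-SVP in the gas phase.

Where does the step end? Beyond the saddle point comes a reaction energy of -49.5 kcal/mol between the minima at the two ends of the path, in electronic energy at PBE0-D3(BJ)/def2-TZVP//B3LYP-D3(BJ)/def2-SVP in the gas phase.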